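Let us put the step on the board: `COC[N+:3](=[CH2:9])[C-:2](C)/[CH:8]=[C:1](/C)[CH3:7]>>COC[N:3]([CH3:9])/[C:2](C)=[CH:8]\[C:1](C)=[CH2:7]`. We start with what sits around the reacting atoms. N3 carries a methoxymethyl group and is double-bonded to C9, a bare methylene end. N3 is drawn with a formal positive charge, and its neighbour C2 with a formal negative charge. C2 bears a methyl group and is joined to C8, which is double-bonded to C1. C1 holds two methyl groups, and one of them, C7, is the carbon that owns H7.

The step drawn here, read from left to right, is a [1,6] shift of hydrogen from a methyl group, cis to the dipole on the far carbon of the vinyl group, to the methylene end of a vinyl azomethine ylide, giving an N-methyl-1-aminodiene.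

Reading the two sides, H7-C7 breaks and H7-C9 forms. The rest of the chain answers this: C7-C1 rises to a double bond, C8-C2 rises to a double bond, C1-C8 drops to a single bond, and N3-C9 drops to a single bond. So the open questions are these. How far has each bond to H7 come at the saddle point, and is one of them further along? How much charge does the travelling hydrogen carry? Where between reactant and product does the saddle point lie, how high is it, and where does the step end?

The bond orders are of Wiberg's kind, in the IAO basis and the charges are IAO charges, at B3LYP-D3(BJ)/def2-SVP.

The optimised saddle point has H7-C9 at 1.57 Å and H7-C7 at 1.25 Å at the transition state. For the ends of the path, we set beside these H7-C7 measuring 1.12 Å at the reactant end of the path and H7-C9 measuring 1.10 Å at the product end of the path. In bond order, we read H7-C9 with a bond order of 0.31 at the transition state and H7-C7 with a bond order of 0.62. H7-C9 stands at 28% of its change in bond order, and H7-C7 stands at 30% of its change in bond order. H7-C7 and H7-C9 are about equally far along at the transition state.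

And the hydrogen's charge? We place H7 with a charge of 0.13 e at the reactant end of the path beside H7 with a charge of 0.14 e at the transition state.

Now the carbon chain, where the calculation has C7-C1 with a bond order of 1.23, C8-C2 with a bond order of 1.35 and C1-C8 with a bond order of 1.48. At nitrogen we find N3-C9 with a bond order of 1.20.

Which motion makes up the reaction coordinate? The saddle point has a single imaginary frequency of 707i cm-1, and H7-C9 makes up 66% of the stretching of the two forming and breaking bonds in the imaginary mode.

Now we can place the saddle point on the path. The two forming and breaking bonds have made 29% of their change in bond order on average at the transition state, and the transition state is early. The path runs in one stage.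

Now the energies. The setting, unless another is named: electronic energy, ωB97M-V/def2-TZVP//B3LYP-D3(BJ)/def2-SVP, the gas phase, with a barrier measured from the reactant at its lowest located minimum. The climb to the saddle point comes out as a barrier of 7.8 kcal/mol at ωB97M-V/def2-TZVP//B3LYP-D3(BJ)/def2-SVP in the gas phase, in electronic energy, above the reactant at its lowest located minimum. The step closes with a reaction energy of -27.7 kcal/mol at ωB97M-V/def2-TZVP//B3LYP-D3(BJ)/def2-SVP in the gas phase, in electronic energy, between the reactant and the product, each at its lowest located minimum.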